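`Cc1ccc(C(C)(C)[CH:1]=[O+:4][BH3-:6])cc1`

The bond H6-C1 has to form and the bond B6-H6 has to break, as the labelled reaction shows: `Cc1ccc(C(C)(C)[CH:1]=[O+:4][BH3-:6])cc1>>Cc1ccc(C(C)(C)[CH2:1][O:4][BH2:6])cc1`. The step drawn here, read from left to right, is a hydride shift from boron to carbon in the Lewis adduct of a borane and a carbonyl compound. The molecule on the left is one neutral species made of an aldehyde and borane, joined through B6-O4. C1 is the aldehyde carbon: it bears one hydrogen, and C1-O4 is drawn as a double bond. O4 carries a formal positive charge and B6 a formal negative charge. B6 bears three hydrogens, H6 among them, and stands two bonds away from C1 by way of O4. The aldehyde carbon is attached to a quaternary carbon with two methyl groups and a benzene ring, and that ring has a further methyl group para to the quaternary carbon. The molecule on the right is also neutral: it is an alkoxyborane. Both sides hold the same atoms, and H6 is the one atom that changes its bonded partner. H6-C1 is the new bond, and C1 becomes a methylene carbon with the former H6 as its second hydrogen. B6-H6 is lost, which leaves two hydrogens on B6. C1-O4 drops to a single bond, and the formal charges on O4 and B6 are gone. The class is one in which one molecule becomes another; the geometries, the harmonic frequencies and the energies all come from one level, B3LYP-D3(BJ)/def2-SVP in the gas phase; for both reaction energies the reactant side's energy is taken off the product side's: a difference between the reactant and the product, each at its lowest located minimum; each species counts as an ideal gas at 1 atm, 298.15 K. The electronic reaction energy of this step, -36.5 kcal/mol, becomes -34.1 kcal/mol in free energy: the correction amounts to +2.4 kcal/mol. The entropy term alone comes to +0.2 kcal/mol: as many molecules leave as entered, and what changes is mostly vibration; the remaining +2.2 kcal/mol of the correction comes from zero-point energy and thermal enthalpy. Across all classes, over 14,077 computed steps in which one molecule becomes another (none larger than 26 non-hydrogen atoms), around a median of 0.0 kcal/mol, four in five of the corrections lie from -1.7 kcal/mol to +2.8 kcal/mol; for any such step of a class not counted here the electronic reaction energy stands as the estimate; margin 2.8 kcal/mol. For the 253 steps counted in this class alone the correction has a median of +2.8 kcal/mol and spans +1.7 kcal/mol to +3.7 kcal/mol in four cases of five; the step told here stands inside that range. The finer rule puts the reaction energy in free energy of a further step of the class at its electronic reaction energy plus 2.8 kcal/mol, margin 1.1 kcal/mol, that range's farthest reach from its median; it is the correction's spread that the margin measures: how accurate the reaction energy is at this level is another matter. This step by the coarser rule: -36.5 kcal/mol unchanged, against -34.1 kcal/mol from the calculation, a gap of 2.4 kcal/mol, inside that rule's margin of 2.8 kcal/mol. Worked with the class's median, -36.5 kcal/mol plus 2.8 kcal/mol comes to -33.7 kcal/mol, 0.4 kcal/mol from the computed -34.1 kcal/mol, inside the class's margin of 1.1 kcal/mol; here the class's rule comes nearer.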